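The reactant `[H]/N=[C:6](\[CH:7]=O)[C:3](CN)=[CH2:2]` carries three unsaturated groups in a row. C6 is the carbon of an imine whose nitrogen bears a hydrogen. It is bonded on one side to C7, the carbon of a formyl group, and on the other side to C3. C3 in turn bears an aminomethyl group and is doubly bonded to C2, a terminal methylene carbon. In the product `N=[C:6]=[C:3](CN)[CH2:2][CH:7]=O` the formyl group sits on C2. The whole change is `[H]/N=[C:6](\[CH:7]=O)[C:3](CN)=[CH2:2]>>N=[C:6]=[C:3](CN)[CH2:2][CH:7]=O`. As drawn, C7-C2 forms and C6-C7 breaks. C3-C2 drops to a single bond, and C6-C3 rises to a double bond, so that C6 ends with a double bond to nitrogen and another to C3. At the transition state the reacting atoms C6, C3, C2 and C7 form a ring of four atoms.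

From the structures alone, a forecaster expected the product to lie above the reactant. It reasoned that the reactant has its imine, formyl group and methylene unit in conjugation, and that the product should give this up for cumulated double bonds and an isolated aldehyde. The forecaster concluded that the transition state would therefore be late. The forecaster pictured C7 bridging C6 and C2 within the four-membered arrangement, and it thought that poor orbital overlap there should make the barrier high. The forecaster argued that C7 would have to pull away from C6 to reach C2, so that the rupture should run ahead of the new bond. It expected both changes to pass through a single transition state, with no intermediate on the way.

To follow the migration itself two conventions are needed. Throughout, energies are given in electronic energy at B3LYP-D3(BJ)/def2-SVP in the gas phase, unless something else is named, and a barrier is counted from the minimum at the reactant end of the path. For the bonds, bond orders are Wiberg bond orders in the IAO basis.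

The place to look is the formyl carbon C7 and its distances to the two carbons between which it moves. The calculation finds that at 25% of the stretch of the path in which the bonds change the electronic energy at B3LYP-D3(BJ)/def2-SVP in the gas phase is 34.8 kcal/mol above the minimum at the reactant end of the path, with C7-C2 at 2.41 Å (bond order 0.11), C6-C7 at 1.62 Å (0.83).

Next, where is the top of the path, and where does C7 stand between its two partners there? According to the computed path, the transition state lies at 60% of the stretch of the path in which the bonds change. For the same two contacts of C7, at 60% of the stretch of the path in which the bonds change the electronic energy at B3LYP-D3(BJ)/def2-SVP in the gas phase is 61.6 kcal/mol above the minimum at the reactant end of the path, with C7-C2 at 1.96 Å (bond order 0.47), C6-C7 at 1.91 Å (0.44).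

How are the two bond changes placed relative to each other on the path? Taken one by one, C6-C7 is half changed at 57% of the stretch of the path in which the bonds change, and C7-C2 is half changed at 61% of that stretch. Concerning the sequence, the blind forecast that C6-C7 would change before C7-C2 along the path does not hold: along the path C6-C7 and C7-C2 change together. The forecast that the transition state would be late does not hold: judged by how far the bond changes have come, the transition state is central. With regard to the shape of the path, the forecast that the path would run in one stage holds: the path runs in one stage.

There remains the height of the climb. The path's own level yields a barrier in electronic energy above the minimum at the reactant end of the path at B3LYP-D3(BJ)/def2-SVP in the gas phase that comes to 61.6 kcal/mol. On the same geometries the second method returns a barrier in electronic energy above the minimum at the reactant end of the path at ωB97M-V/def2-TZVP//B3LYP-D3(BJ)/def2-SVP in the gas phase that comes to 62.6 kcal/mol. As to the barrier height, the blind forecast of 40.0 kcal/mol for the barrier in electronic energy above the minimum at the reactant end of the path at B3LYP-D3(BJ)/def2-SVP in the gas phase came out 21.6 kcal/mol too low.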